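What has to be made and what has to be broken in `FC(F)(F)[c:8]1nc[cH:4][n:6][n:2]1.CC(C)(C(=O)C(F)(F)F)[C:1]#[CH:3]>>CC(C)(C(=O)C(F)(F)F)[c:1]1[cH:4]cn[c:8](C(F)(F)F)[cH:3]1.[N:6]#[N:2]`?

The bonds to make are C8-C3 and C4-C1, and the bonds to break are C8-N2 and N6-C4. The step drawn here, read from left to right, is a Diels-Alder reaction of a triazine or pyridazine with an alkyne in which dinitrogen leaves in the same kinetic step. From the saddle point the path followed at this level leads down to the aromatic ring and dinitrogen and passes the bicyclic adduct's geometry without stopping at a minimum.

Take the left side. The molecule `FC(F)(F)[c:8]1nc[cH:4][n:6][n:2]1` is a triazine, a six-membered ring with three nitrogen atoms. Within that ring N2 and N6 are neighbours, with N2 bonded to C8 and N6 bonded to C4. The third nitrogen links C8 to an unlabelled ring carbon, and that carbon is bonded to C4. C8 carries a trifluoromethyl group and C4 carries a hydrogen.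

Its partner, `[CH:3]#[C:1]C(C)(C)C(=O)C(F)(F)F`, is a terminal alkyne with a triple bond between C3 and C1. C3 carries a hydrogen. C1 carries a carbon that bears two methyl groups and a trifluoroacetyl group.

The new bonds therefore join the trifluoromethyl-bearing C8 to the hydrogen-bearing C3, and the hydrogen-bearing C4 to the substituted C1.

Now the right side. The molecule `CC(C)(C(=O)C(F)(F)F)[c:1]1[cH:4]cn[c:8](C(F)(F)F)[cH:3]1` is a pyridine, a six-membered ring with one nitrogen atom. Its ring runs from that nitrogen to C8, on to C3, C1 and C4, and back through the unlabelled carbon. C3-C1, the triple bond of the alkyne, is here a bond of the ring. N2 and N6 are out of the ring and make up the second product, `N#N`, which is dinitrogen, with a triple bond between them.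

All energies are electronic energies in the gas phase; a reaction energy is the difference between the separate, relaxed molecules of the two sides; both levels are run on one set of geometries, from B3LYP-D3(BJ)/def2-SVP. This step's reaction energy is -104.7 kcal/mol at M06-2X/def2-TZVP and -106.2 kcal/mol at ωB97M-V/def2-TZVP; the shift is -1.5 kcal/mol. Among the 156 steps counted for this class, shifts run from -2.0 kcal/mol to -0.8 kcal/mol in eight cases of ten, with a median of -1.3 kcal/mol; this step is among those counted and lies inside that span. For a further step in this class, take 1.3 kcal/mol off its reaction energy at M06-2X/def2-TZVP to estimate the one at ωB97M-V/def2-TZVP, usually to within 0.7 kcal/mol (how far the span above reaches from its median); it is the shift's spread that the margin measures: how near either level comes to the true value is another matter. Worked on this step, -104.7 kcal/mol less 1.3 kcal/mol makes -106.0 kcal/mol; the calculation at ωB97M-V/def2-TZVP has -106.2 kcal/mol; the difference, 0.2 kcal/mol, is inside the margin.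

How often such an estimate holds was counted on some computed cases of the class; for further cases it may hold less often.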